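Student: What leaves this bicycle, and what stands on the other side of the arrow?

Tutor: Take the groups at the reacting atoms from the drawing, `CC(=O)[C@@]1(C)C[C@H:8]2[CH:2]=[N:7][C@:4]1(C)[N:1]=[N:5]2>>CC(=O)[C@@]1(C)C[CH:8]=[CH:2][N:7]=[C:4]1C.[N:5]#[N:1]`: C4 carries a methyl group, C8 carries one hydrogen, and the ring carbon next to C4 carries a methyl group and an acetyl group. The step drawn here, read from left to right, is a retro-Diels-Alder loss of dinitrogen from the bicyclic adduct of an azine and an alkene.

The left side is one molecule, with C4 and C8 as its bridgeheads. Three bridges of two atoms each join them: N1 and N5, doubly bonded to each other; N7 and C2, also doubly bonded to each other; and the carbon with the acetyl group plus a methylene carbon on C8. The right side is two molecules. One is dinitrogen, made of N1 and N5. The other is a six-membered ring with N7 as its one nitrogen atom. No pair of atoms is newly joined on the product side. Gone are C4-N1 and N5-C8, the two bonds that tie the nitrogen bridge to the bridgeheads. Among the atoms that stay joined, N1-N5 rises to a triple bond, C4-N7 rises to a double bond and C8-C2 rises to a double bond, while C2-N7 drops to a single bond.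

By reaction energy is meant the difference between the separate, relaxed molecules of the two sides; all energies are electronic energies in the gas phase; both levels are run on one set of geometries, from B3LYP-D3(BJ)/def2-SVP. At M06-2X/def2-TZVP this step's reaction energy is -38.0 kcal/mol; at ωB97M-V/def2-TZVP it is -35.2 kcal/mol: a shift of +2.8 kcal/mol. In this class, with 538 steps counted, the shift has a median of +2.1 kcal/mol, eight of ten from +1.8 kcal/mol to +2.5 kcal/mol; this step is among those counted and lies over that span. With a further step of this class in hand, the estimate of the reaction energy at ωB97M-V/def2-TZVP is the value at M06-2X/def2-TZVP plus 2.1 kcal/mol, allowing 0.4 kcal/mol (how far that span reaches from its median); the margin tells how well the one level can stand in for the other in this class, not how accurate either is. Applied to this step, the rule turns -38.0 kcal/mol into -35.9 kcal/mol (plus 2.1 kcal/mol); the value computed at ωB97M-V/def2-TZVP is -35.2 kcal/mol; the two values lie 0.7 kcal/mol apart, outside the margin.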